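`[H]/N=[C:5](/C)[C:4](=C)[CH:2]=[O:8]`

Four atoms carry the whole change: C5, C4, C2 and O8, and at the saddle point these reacting atoms form a ring of four. In the reactant `[H]/N=[C:5](/C)[C:4](=C)[CH:2]=[O:8]` three of them stand in a chain, the imine carbon C5 on C4, and C4 on the aldehyde carbon C2, whose oxygen is O8. C4 also holds a terminal methylene group, and C5 holds a methyl group and the imine nitrogen.

Which bonds must change to reach `[H]/N=[C:5](/C)[O:8][CH:2]=[C:4]=C`? The imine carbon leaves carbon and ends on oxygen. C5-O8 forms and C5-C4 breaks. C4-C2 rises to a double bond, so that C4 becomes the middle atom of an allene, and C2-O8 drops to a single bond. The whole step is `[H]/N=[C:5](/C)[C:4](=C)[CH:2]=[O:8]>>[H]/N=[C:5](/C)[O:8][CH:2]=[C:4]=C`.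

How high is the saddle point of such a shift, and from where is it counted? The convention comes before any number: energies are given in electronic energy at B3LYP-D3(BJ)/def2-SVP in the gas phase, unless something else is named, and a barrier is counted from the minimum at the reactant end of the path. The saddle point and the minima on both sides were optimised at B3LYP-D3(BJ)/def2-SVP, and every other level is a single point on those structures.

What does the geometry's own level give? The calculation finds a barrier in electronic energy above the minimum at the reactant end of the path at B3LYP-D3(BJ)/def2-SVP in the gas phase that comes to 71.1 kcal/mol. For the way from one minimum to the other it yields a reaction energy of 26.1 kcal/mol in electronic energy between the minima at the two ends of the path at B3LYP-D3(BJ)/def2-SVP in the gas phase.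

What is found when the dispersion term is left out of the name and everything else in it is kept? The single points return a barrier in electronic energy above the minimum at the reactant end of the path at B3LYP/def2-SVP//B3LYP-D3(BJ)/def2-SVP in the gas phase that comes to 70.8 kcal/mol. Set against B3LYP-D3(BJ)/def2-SVP, B3LYP/def2-SVP//B3LYP-D3(BJ)/def2-SVP moves the barrier, counted from the minimum at the reactant end of the path, by 0.3 kcal/mol, which counts as about the same, both in electronic energy in the gas phase. Between the two minima stands a reaction energy of 24.9 kcal/mol in electronic energy between the minima at the two ends of the path at B3LYP/def2-SVP//B3LYP-D3(BJ)/def2-SVP in the gas phase.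

What comes out of the third level, whose name differs in both of its parts? Here the computed value is a barrier in electronic energy above the minimum at the reactant end of the path at ωB97M-V/def2-TZVP//B3LYP-D3(BJ)/def2-SVP in the gas phase that comes to 74.8 kcal/mol. The product end lies at a reaction energy of 26.0 kcal/mol in electronic energy between the minima at the two ends of the path at ωB97M-V/def2-TZVP//B3LYP-D3(BJ)/def2-SVP in the gas phase.

How does this barrier stand against that of the geometry's own level? Set against B3LYP-D3(BJ)/def2-SVP, ωB97M-V/def2-TZVP//B3LYP-D3(BJ)/def2-SVP raises the barrier, counted from the minimum at the reactant end of the path, by 3.7 kcal/mol, both in electronic energy in the gas phase.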